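Question: for the reaction `FC(F)c1ccc2[c:7]([C:6](=[O:8])[O-:9])[n:10][o:1][c:2]2c1>>[O:8]=[C:6]=[O:9].FC(F)c1ccc([C:7]#[N:10])[c:2]([O-:1])c1`, trace the step along its path and state where the transition state lies, how high it stands and in what order the bonds change.

Answer: Two bonds have to break, C6-C7 and N10-O1, and none has to form. The reactant `[O:8]=[C:6]([O-:9])[c:7]1[n:10][o:1][c:2]2cc(C(F)F)ccc12` is built on a five-membered ring fused to a benzene ring, and the benzene ring carries the difluoromethyl group. C6-C7 ties the carboxylate group to the ring system. N10-O1 is the nitrogen-oxygen bond of the ring that holds C7, and C2 carries O1. C6 bears O8 and O9, and the negative charge stands on O9 as drawn. On the right-hand side of the reaction, C6, O8 and O9 make up carbon dioxide, `O=C=O`. The other product is `[N:10]#[C:7]c1ccc(C(F)F)c[c:2]1[O-:1]`: C7 and N10 form its cyano group, joined by a triple bond, and O1 stays on C2 and now holds the negative charge.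

The step drawn here, read from left to right, is a Kemp decarboxylation, in which a 1,2-benzisoxazole-3-carboxylate loses carbon dioxide as the N-O bond breaks, drawn as one step.

Bond orders and energies are needed from here on. Here the bond orders are of Wiberg's kind, in the IAO basis. For the energies, what follows is electronic energy at B3LYP-D3(BJ)/ma-def2-SVP (with p functions on hydrogen) in a conductor-like polarizable continuum model of acetonitrile, with each barrier counted from the minimum at the reactant end of the path, wherever nothing else is named; the geometries were optimised in that medium too.

Take C6-C7 and N10-O1 as the two bonds to watch. They start from the ring atoms C7 and N10, which are bonded to each other. The point at 1% of the stretch of the path in which the bonds change has an electronic energy at B3LYP-D3(BJ)/ma-def2-SVP (with p functions on hydrogen) in a conductor-like polarizable continuum model of acetonitrile of 3.7 kcal/mol above the minimum at the reactant end of the path, with 1.56 Å for C6-C7 (bond order 0.87), 1.47 Å for N10-O1 (0.98).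

Where does the transition state lie on that stretch? 55% of the stretch of the path in which the bonds change lies before the transition state. How does it stand when judged by the bonds themselves? Judged by how far the bond changes have come at the transition state, 56% on average (under 40% early, over 60% late), the transition state is central; the per cent of the stretch says where it lies on the way, which is another measure.

How high does the path climb? The climb comes out in the calculation as a barrier of 20.0 kcal/mol above the minimum at the reactant end of the path, in electronic energy at B3LYP-D3(BJ)/ma-def2-SVP (with p functions on hydrogen) in a conductor-like polarizable continuum model of acetonitrile. Beside it the calculation places a barrier of 27.7 kcal/mol above the minimum at the reactant end of the path, in electronic energy at ωB97M-V/def2-TZVP//B3LYP-D3(BJ)/ma-def2-SVP (with p functions on hydrogen) in a conductor-like polarizable continuum model of acetonitrile.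

Do C6-C7 and N10-O1 change together or one after the other? Along the path C6-C7 lags behind N10-O1. Which of the two has come further at the transition state? At the transition state, N10-O1 is further along than C6-C7. At what place on the stretch does each bond reach its midpoint? N10-O1 is half changed at 43% of the stretch of the path in which the bonds change, and C6-C7 is half changed at 58% of that stretch. The path runs in one stage.

Now look again at C6-C7 and N10-O1. The point at 99% of the stretch of the path in which the bonds change has an electronic energy at B3LYP-D3(BJ)/ma-def2-SVP (with p functions on hydrogen) in a conductor-like polarizable continuum model of acetonitrile of 3.7 kcal/mol above the minimum at the reactant end of the path, with 2.28 Å for C6-C7 (bond order 0.07), 2.50 Å for N10-O1 (0.05). At 99% of that stretch the path is not yet at its end: the energy there lies 28.2 kcal/mol above the minimum at the product end of the path. The calculation gives a reaction energy that comes to -24.5 kcal/mol between the minima at the two ends of the path, in electronic energy at B3LYP-D3(BJ)/ma-def2-SVP (with p functions on hydrogen) in a conductor-like polarizable continuum model of acetonitrile.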